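`C[c:3]1[n:2][n:1](-c2ccccc2Cl)[c:9](=O)[o:6]1`

The bonds to settle on are C3-O6 and N1-C9, the two that have to break in `C[c:3]1[n:2][n:1](-c2ccccc2Cl)[c:9](=O)[o:6]1>>C[C:3]#[N+:2][N-:1]c1ccccc1Cl.O=[C:9]=[O:6]`. The step drawn here, read from left to right, is a loss of carbon dioxide from a 1,3,4-oxadiazol-2(3H)-one to a nitrile imine. Nothing new has to be joined here: no pair of atoms that starts apart ends up bonded. The change lies in cutting a ring in two places and in the bonding of what remains.

Take the starting material with its labels, `C[c:3]1[n:2][n:1](-c2ccccc2Cl)[c:9](=O)[o:6]1`. It holds a five-membered ring made of C3, N2, N1, C9 and O6. Walk round that ring: C3 is bonded to N2, N2 to N1, N1 to C9, C9 to O6, and O6 back to C3.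

Now the groups on those atoms. C3 carries a methyl group. N2 carries no group outside the ring. N1 carries a phenyl ring with a chlorine on the ring carbon right beside the point of attachment. C9 carries a carbonyl oxygen outside the ring. O6 stands between C3 and C9 and carries no further group.

Cut C3-O6 and N1-C9, and the ring comes apart into two fragments. Three of the ring atoms, C3, N2 and N1, go into one fragment, with the methyl group and the chlorophenyl group still in place: this is the nitrile imine `CC#[N+][N-]c1ccccc1Cl`. The other two ring atoms, C9 and O6, go off with the carbonyl oxygen as carbon dioxide `O=C=O`.

Look at each fragment as drawn. In carbon dioxide, C9 is doubly bonded to each oxygen, so C9-O6 rises to a double bond. In the nitrile imine, C3 and N2 are drawn with a triple bond between them, N2 bears a formal plus charge and N1 a formal minus charge. Those two formal charges cancel, so this fragment is neutral as drawn. N2 and N1 stay bonded to each other.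

That gives a practical set of questions for the top of the path. How far have the two breaking bonds gone there? Which of the two has gone further? And where does this step stand among steps of its own kind, and how does that position go with the reaction energy?

A bond's progress is the share made of its change in Wiberg bond order from end to end of the path; the energies, electronic, in the gas phase, at B3LYP-D3(BJ)/def2-SVP, count from the minimum at the reactant end of the path. 50.7 kcal/mol is the barrier, +34.9 kcal/mol the reaction energy. The saddle point has C3-O6 at 2.30 Å (bond order 0.15) and N1-C9 at 1.74 Å (bond order 0.55). On the mean the two breaking bonds have come 69% of their way at the saddle point; the 44 steps of its class computed alike show a median of 70%, eight of ten between 68% and 70%: this step lies at the lower edge of that span, within a point of its end. Halved at the median of their reaction energies, +37.1 kcal/mol, these steps show a median of 70% at the saddle points of the less uphill half and of 70% in the other half: within a point of each other: in this class the two halves do not part; this step is of the less uphill half. Over 116 classes computed alike the classes' saddle points lie at a median of 27% in the most downhill third of the classes, by their median reaction energies (-107.7 kcal/mol to -31.9 kcal/mol), of 40% in the middle third and of 51% in the third at the uphill end (-6.0 kcal/mol to +37.8 kcal/mol); this step's class, at +37.1 kcal/mol, stands in the last third; for related steps textbooks know this direction, the more downhill the earlier the saddle point, as the Hammond postulate. In 98 of every 100 steps of this step's class the bond that stands in C3-O6's place is further along at the saddle point than the one in N1-C9's, in 0 the other way round; in 2 the two are level or no call can be made; in this step C3-O6 is the further along. In this step's class the bonds have come within 2 points of the class's median in eight of ten or more of the steps: so much to allow for on a next step of the class.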